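Read off the drawings alone, `[CH2:1]=[CH:9][CH2:8][S:7][C:2](=[CH2:3])c1ccco1` and `[CH2:1]=[CH:9][CH2:8][S:7][C:2](=[CH2:3])C(C)(C)C` share everything except one group: both have an allyl chain on S7 and a methylene end C3 on C2, and C2 bears a 2-furyl group in the first and a tert-butyl group in the second. What must happen in the step? The new bond C3-C1 forms and S7-C8 breaks, while C2-S7 and C8-C9 rise to double bonds and C3-C2 and C9-C1 drop to single bonds. The reacting atoms form a ring of six atoms, a chair at the transition state of each member. Where does the changed group stand? It sits on C2, an atom that keeps its two neighbours S7 and C3.

What should that do to the barrier? The forecaster reasoned that a 2-furyl group would conjugate at least as well with the forming thiocarbonyl as with the vinyl unit of the reactant. It expected the ring to spread out the charge and radical character gathering at C2. A tert-butyl group should offer no such help, and its methyl groups should press against S7 and C3 as the chair tightens. The forecaster concluded that the 2-furyl member would have the lower barrier. It reasoned that a group on C2 should act less strongly than one on a bond-forming end, and it guessed the size of the gap from that.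

The level is ωB97M-V/def2-TZVP//B3LYP-D3(BJ)/def2-SVP in the gas phase and the energies are given in electronic energy, unless something else is named; a barrier is counted from the reactant at its lowest located minimum. The blind forecast that the 2-furyl member would have the lower barrier holds: the barrier in electronic energy above the reactant at its lowest located minimum at ωB97M-V/def2-TZVP//B3LYP-D3(BJ)/def2-SVP in the gas phase for the 2-furyl member, 23.1 kcal/mol, is lower than that for the tert-butyl member, 25.9 kcal/mol. On size, the blind forecast of 2.0 kcal/mol for the gap by which the 2-furyl member would lie below the other, both barriers taken in electronic energy above the reactant at its lowest located minimum at ωB97M-V/def2-TZVP//B3LYP-D3(BJ)/def2-SVP in the gas phase, came out 0.8 kcal/mol too small, which counts as a hit. In the calculation, the barrier in electronic energy above the reactant at its lowest located minimum at ωB97M-V/def2-TZVP//B3LYP-D3(BJ)/def2-SVP in the gas phase of the 2-furyl member lies 2.8 kcal/mol below that of the tert-butyl member.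

What do the two transition states look like? Bond orders are Wiberg bond orders in the IAO basis and charges are IAO charges, at B3LYP-D3(BJ)/def2-SVP. How long is the breaking bond S7-C8? S7-C8 at the transition state of the 2-furyl member, 2.27 Å, is shorter than that bond at the transition state of the tert-butyl member, 2.37 Å. And at the other end of the chair, how long is the forming bond C3-C1? C3-C1 at the transition state of the tert-butyl member, 2.15 Å, is longer than that bond at the transition state of the 2-furyl member, 2.11 Å. How far has each bond come? S7-C8 and C3-C1 are about equally far along at the transition state of the 2-furyl member, and the transition state is central in both members. What charge sits on S7, the atom that parts from C8? The charge on S7 at the transition state of the tert-butyl member, -0.07 e, is more negative than that at the transition state of the 2-furyl member, -0.03 e. On the carbon atoms of the array, the two members are about the same in the charge on C3, the charge on C8 and the charge on C1, all at the transition state. Where does the step end? The reaction energy in electronic energy between the separate, relaxed molecules of the two sides at ωB97M-V/def2-TZVP//B3LYP-D3(BJ)/def2-SVP in the gas phase for the tert-butyl member, -4.3 kcal/mol, is higher than that for the 2-furyl member, -5.7 kcal/mol.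

Does the distance of the breaking bond at the transition state go along with the barrier in this pair?

In this pair the lower barrier in electronic energy above the reactant at its lowest located minimum at ωB97M-V/def2-TZVP//B3LYP-D3(BJ)/def2-SVP in the gas phase goes with the shorter S7-C8 distance at the transition state.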